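To name the bonds that have to be made and broken, start from the reaction as drawn, `C[C@@:4](O)([C:5](O)=[O:1])[CH2:2]O>>C[C@@:4]1(O)[O:1][C@:5]1(O)[CH2:2]O`. The steps classed with this one are steps that start from one molecule, taken from two public data sets and computed anew; they share one pattern of bonds with it: a carbon-carbon bond forms, a carbon-oxygen bond forms, a carbon-carbon bond breaks and a carbon-oxygen double bond becomes a single bond. For the class it counts which bonds change and which of them share an atom, nothing else in the molecule; no member has more than 10 non-hydrogen atoms. Here C2-C5 and C4-O1 are the bonds to be made, C4-C2 is the bond to be broken, and C5-O1 drops to a single bond. The reactant, `C[C@:4](O)([CH2:2]O)[C:5](=[O:1])O`, is a neutral carboxylic acid. Its acid carbon C5 carries a hydroxyl group, the doubly bonded O1 and C4. C4 bears a methyl group, a hydroxyl group, C5 and C2. C2 is a methylene carbon with a hydroxyl group of its own, and its one link to the carbon skeleton is the bond to C4. The hydroxymethyl group passes from C4 to C5, while O1, still attached to C5, takes up a bond to C4. At the saddle point the reacting atoms form a ring of four atoms. The product, `C[C@@:4]1(O)[O:1][C@:5]1(O)[CH2:2]O`, is an epoxide whose new ring holds three atoms, C4, O1 and C5. In that ring C4 bears a methyl and a hydroxyl group, and C5 bears a hydroxyl and the hydroxymethyl group. The product is drawn with defined stereochemistry at both C4 and C5, where the reactant has it at C4 alone. On geometries from B3LYP-D3(BJ)/def2-SVP throughout: electronic energies in the gas phase, with barriers from the minimum at the reactant end of the path. At B3LYP-D3(BJ)/def2-SVP this step's barrier is 73.2 kcal/mol, at ωB97M-V/def2-TZVP 71.3 kcal/mol: a move by -1.9 kcal/mol. In its class, 119 steps computed alike, the same change comes to -0.3 kcal/mol in the median and to between -3.0 kcal/mol and +3.2 kcal/mol in eight of ten: this step lies inside that span. The class's median move is small, -0.3 kcal/mol, so it is the allowance that counts; for a next step computed alike expect the barrier at ωB97M-V/def2-TZVP within 3.5 kcal/mol of its barrier at B3LYP-D3(BJ)/def2-SVP plus the class's median: it held in eight of ten or more of these steps. This step's own barriers, 73.2 kcal/mol at B3LYP-D3(BJ)/def2-SVP and 71.3 kcal/mol at ωB97M-V/def2-TZVP, differ by 1.9 kcal/mol; the sum with the median, 72.9 kcal/mol, is 1.6 kcal/mol off, within the allowance. This step is one of the 119 steps counted.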